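Let us start with what the forecaster could see: two structures, the bonds that change, the level, the medium and the question put to it. It could see no number of the calculation, neither a length nor an energy. So we put the same drawing on our board and stand where it stood: `Clc1ccc([CH:5]=[N+:1]=[N-:6])cc1.c1cc(C[C:4]#[CH:9])co1>>Clc1ccc([C@H:5]2[N:1]=[N:6][CH:9]=[C:4]2Cc2ccoc2)cc1`. The step drawn here, read from left to right, is a 1,3-dipolar cycloaddition of a diazo compound to an alkyne. Partner A is `[N-:6]=[N+:1]=[CH:5]c1ccc(Cl)cc1`, which bears N1, C5 and N6, and partner B is `[CH:9]#[C:4]Cc1ccoc1`, which bears C4 and C9.

Let us read the drawing slowly. C5 carries one hydrogen and the chlorophenyl ring, and it is joined to N1, which bears the formal plus charge, while N6 at the end of the chain bears the formal minus charge. On partner B, C9 is the terminal alkyne carbon, and C4 carries a methylene link to the furan ring. We draw two new bonds, C5-C4 and N6-C9, and C5-N1 drops to a single bond. The product holds a five-membered ring of C5, N1, N6, C9 and C4, with a double bond between N1 and N6 and another between C9 and C4.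

What would somebody make of this with only a pen? The forecaster judged the alkyne to be only weakly activated. It reasoned that conjugation with the chlorophenyl ring would damp the nucleophilic character of the diazo compound. The forecaster argued that placing C5 on the substituted carbon C4 would be the less favorable orientation. From this one would expect a barrier somewhat above that of a plain diazo compound with an activated alkyne. The forecaster reasoned that the nucleophilic carbon would lead, so C5-C4 should be the shorter forming bond and N6-C9 the longer one. The forecaster expected a strongly exothermic reaction with alkyne and dipole largely intact at the saddle point, so the transition state should be early.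

Now we turn to the calculation, and to the geometry of the saddle point. The optimised structure has a C5-C4 distance of 2.27 Å at the transition state; the forecast of 2.25 Å for C5-C4 came out 0.02 Å too short, which counts as a hit. Across the ring it has an N6-C9 distance of 2.23 Å; the forecast of 2.45 Å for N6-C9 came out 0.22 Å too long. For comparison we write beside them a C5-C4 distance of 1.51 Å at the product end of the path and an N6-C9 distance of 1.43 Å.

Next come the energies, and we agree on how to read them. Here energies are given in electronic energy at ωB97M-V/def2-TZVP//B3LYP-D3(BJ)/def2-SVP in the gas phase and a barrier is counted from the complex of the two partners, unless something else is named. What does it cost to bring each partner into the shape of the saddle point? The electronic distortion energy of partner B at B3LYP-D3(BJ)/def2-SVP in the gas phase, 11.6 kcal/mol, is smaller than that of partner A, 19.5 kcal/mol. Against that cost we set an electronic interaction energy of -20.4 kcal/mol between the two distorted partners at the transition state at B3LYP-D3(BJ)/def2-SVP in the gas phase. And how high is the saddle point itself? On the geometries optimised at B3LYP-D3(BJ)/def2-SVP, the saddle point's and those of the minima on both sides, the barrier in electronic energy above the complex of the two partners in the gas phase comes to 20.6 kcal/mol at B3LYP-D3(BJ)/def2-SVP, 18.8 kcal/mol at B3LYP-D3(BJ)/6-31G(d), 25.0 kcal/mol at M06-2X/def2-TZVP, 23.7 kcal/mol at ωB97X-D/6-311+G(d,p) and 23.2 kcal/mol at ωB97M-V/def2-TZVP. The blind forecast of 20.0 kcal/mol for the barrier in electronic energy above the complex of the two partners at ωB97M-V/def2-TZVP//B3LYP-D3(BJ)/def2-SVP in the gas phase came out 3.2 kcal/mol too low. Past the saddle point the path ends at a reaction energy that comes to -46.2 kcal/mol in electronic energy between the minima at the two ends of the path at ωB97M-V/def2-TZVP//B3LYP-D3(BJ)/def2-SVP in the gas phase.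

Last, we ask how far the bonds have come at the saddle point. For this question the bond orders are of Wiberg's kind, in the IAO basis and the charges are IAO charges, at B3LYP-D3(BJ)/def2-SVP. The bond order of C5-C4 at the transition state, 0.29, and that of N6-C9, 0.29, are about the same. The bonds already present in the partners stand at a bond order of 1.26 for C5-N1 at the transition state, a bond order of 2.54 for C4-C9 and a bond order of 2.27 for N6-N1. C5-C4 has made 29% of its change in bond order, and N6-C9 has made 26% of its change in bond order. At the transition state, C5-C4 and N6-C9 are about equally far along, with a synchronicity of 0.95 at the transition state. The two forming bonds have made 28% of their change in bond order on average at the transition state. The path has a single stage. On the look of the saddle point, the blind forecast that the transition state would be early holds: this is an early transition state.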